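Question: how high is the barrier for the addition of `C[Si](C)(C)[N:7]=[N+:8]=[N-:4]` to `C/[CH:9]=[CH:2]/C=O`, and what does that number depend on?

Read the drawn structures. N7 carries the trimethylsilyl group, and N4 is the free end of the chain of three nitrogens. In the other molecule C9 bears a methyl group and C2 bears the aldehyde group. N7-C2 forms and N4-C9 forms, so a five-membered ring closes in the product `C[C@@H]1N=NN([Si](C)(C)C)[C@H]1C=O`.

The forecaster reasoned that the aldehyde group should make the alkene a willing partner for the chain of nitrogens. It reasoned that the methyl group on C9 would get in the way of the incoming nitrogen and would feed in some electron density, so that the barrier should come out above that of an enal lacking the methyl group. The silyl group was thought to matter mainly through mild electron donation. For the reaction energy the forecaster argued that trading two pi bonds for two sigma bonds should release energy, but that the new ring and the lost conjugation of the enal would hold the gain back.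

A convention comes before any energy: barriers are counted from the separated molecules; unless something else is named they are given in electronic energy, in the gas phase, at ωB97M-V/def2-TZVP//B3LYP-D3(BJ)/def2-SVP. The saddle point, a ring of five reacting atoms with the enal s-trans, lies at a barrier of 21.0 kcal/mol in electronic energy above the separated molecules at ωB97M-V/def2-TZVP//B3LYP-D3(BJ)/def2-SVP in the gas phase. On this height, the blind forecast of 21.0 kcal/mol for the barrier in electronic energy above the separated molecules at ωB97M-V/def2-TZVP//B3LYP-D3(BJ)/def2-SVP in the gas phase came out exactly right, which counts as a hit. The blind forecast of -26.0 kcal/mol for the reaction energy in electronic energy between the separate, relaxed molecules of the two sides at ωB97M-V/def2-TZVP//B3LYP-D3(BJ)/def2-SVP in the gas phase came out 5.3 kcal/mol too low.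

Now the kinds of energy are gone through in turn. With the vibrational ground level included, going from electronic energy to electronic energy with zero-point energy at B3LYP-D3(BJ)/def2-SVP in the gas phase raises the barrier, counted from the separated molecules, by 1.3 kcal/mol. For the thermal part, going from electronic energy to enthalpy at B3LYP-D3(BJ)/def2-SVP in the gas phase moves the barrier, counted from the separated molecules, by 0.6 kcal/mol, which counts as about the same. The free energy is another matter: going from electronic energy to free energy (harmonic, 1 atm) at B3LYP-D3(BJ)/def2-SVP in the gas phase raises the barrier, counted from the separated molecules, by 15.2 kcal/mol. With the low modes treated after Grimme, the calculation has a barrier of 36.5 kcal/mol in free energy (low modes after Grimme, 1 atm) above the separated molecules at ωB97M-V/def2-TZVP//B3LYP-D3(BJ)/def2-SVP in the gas phase. The standard state of a free energy for dissolved species is a fixed concentration of each species, whereas that of a gas is a fixed pressure. Quoted for that state, the same saddle point stands at a barrier of 34.6 kcal/mol in free energy (low modes after Grimme, 1 M) above the separated molecules at ωB97M-V/def2-TZVP//B3LYP-D3(BJ)/def2-SVP in the gas phase.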